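`FC(F)(F)O/[CH:5]=[CH:3]/[CH2:4][B:9](F)F`

Start with what the drawing can vouch for. C4 is a methylene carbon bearing B9, and B9 carries two fluorine atoms. C3 is the middle carbon, doubly bonded to C5, and C5 carries one hydrogen and a trifluoromethoxy group. The whole step reads `FC(F)(F)O/[CH:5]=[CH:3]/[CH2:4][B:9](F)F>>FC(F)(F)O[C@H:5]([B:9](F)F)[CH:3]=[CH2:4]`. The step drawn here, read from left to right, is a 1,3-borotropic shift of an allylboron compound. In the drawing B9-C5 forms and B9-C4 breaks, C3-C5 drops to a single bond and C4-C3 rises to a double bond. So boron moves from one end of the three-carbon chain to the other, onto the carbon that bears the oxygen.

The forecaster reasoned that the empty p orbital on B9 would let boron bridge C4 and C5 with C3 as the hinge. The forecaster thought that bond making and bond breaking would compensate each other, which should make such a shift easy. The forecaster argued that the two fluorine atoms would weaken the grip of B9 on the alkene in the bridged structure. It reasoned that the trifluoromethoxy group would make attack at C5 less natural, and that both effects should raise the barrier. The forecaster judged that the step should be close to thermoneutral or mildly uphill, so that the transition state should stand central. The forecaster reasoned that boron would stay in contact with the allyl pi system throughout, and it expected the two bonds to change together in a single smooth stage.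

Terms of the test: energies are given in electronic energy at B3LYP-D3(BJ)/def2-SVP in the gas phase, unless something else is named, and a barrier is counted from the minimum at the reactant end of the path. Bond orders are Wiberg bond orders in the IAO basis.

Now to the two contacts of boron, B9-C5 and B9-C4. How long are they low on the climb? 3% into the stretch of the path in which the bonds change, the electronic energy at B3LYP-D3(BJ)/def2-SVP in the gas phase stands at 10.9 kcal/mol above the minimum at the reactant end of the path; B9-C5 is 2.55 Å long (bond order 0.08), B9-C4 is 1.57 Å long (0.94). Where does the transition state lie? The transition state lies at 63% of the stretch of the path in which the bonds change. What have B9-C5 and B9-C4 become at that point? 63% into the stretch of the path in which the bonds change, the electronic energy at B3LYP-D3(BJ)/def2-SVP in the gas phase stands at 35.7 kcal/mol above the minimum at the reactant end of the path; B9-C5 is 1.82 Å long (bond order 0.53), B9-C4 is 1.86 Å long (0.51).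

The point at 63% of that stretch is not the path's end: its energy stands 30.8 kcal/mol above the minimum at the product end of the path. The calculation gives a 4.9 kcal/mol reaction energy in electronic energy between the minima at the two ends of the path at B3LYP-D3(BJ)/def2-SVP in the gas phase. A second treatment of the same geometry yields a barrier in electronic energy above the minimum at the reactant end of the path at ωB97M-V/def2-TZVP//B3LYP-D3(BJ)/def2-SVP in the gas phase that comes to 36.0 kcal/mol. The path's own treatment yields a barrier in electronic energy above the minimum at the reactant end of the path at B3LYP-D3(BJ)/def2-SVP in the gas phase that comes to 35.7 kcal/mol. The blind forecast of 22.0 kcal/mol for the barrier in electronic energy above the minimum at the reactant end of the path at B3LYP-D3(BJ)/def2-SVP in the gas phase lies 13.7 kcal/mol under the calculated value.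

Now the place of the saddle on the way. The blind forecast that the transition state would be central holds: the two forming and breaking bonds have made 53% of their change in bond order at the transition state, on average: by that measure (under 40% early, over 60% late) it is central; where it lies on the way, in per cent of the stretch, is another measure.

As for the form of the path, the blind forecast that the path would run in one stage holds: along the path the bonds change in one stage.

How do B9-C5 and B9-C4 compare along the stretch? B9-C5 is half changed at 59% of the stretch of the path in which the bonds change. B9-C4 is half changed at 63% of that stretch. The blind forecast that the two bonds would change together along the path is left without a verdict here.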